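`C[N:2]([C:3]#N)[CH:4]=[O:1]`

Three groups sit on N2 of `C[N:2]([C:3]#N)[CH:4]=[O:1]`, a neutral open-chain formamide: a methyl group, a cyano group joined through C3, and the formyl group, whose carbon C4 carries one hydrogen and a double bond to O1. The step as drawn is `C[N:2]([C:3]#N)[CH:4]=[O:1]>>C/[N:2]=[CH:4]/[O:1][C:3]#N`. A carbon-oxygen bond forms, a carbon-nitrogen bond breaks, a carbon-nitrogen single bond becomes a double bond and a carbon-oxygen double bond becomes a single bond: this pattern the step shares with the other members of its class, steps that start from one molecule, all from two public data sets, all recomputed alike. For the class it counts which bonds change and which of them share an atom, nothing else in the molecule; no member has more than 10 non-hydrogen atoms.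

Which bonds change, and between which atoms? The cyano group passes from N2 to O1 within the one molecule: C3-O1 forms and N2-C3 breaks. At C4, N2-C4 rises to a double bond and C4-O1 drops to a single bond.

What shape do the reacting atoms take on the way? At the saddle point they form a ring of four atoms, in the sequence N2, C3, O1, C4, and the nitrogen of the cyano group is no member of it.

What is new in the product? In `C/[N:2]=[CH:4]/[O:1][C:3]#N`, an isomer of the reactant and again an open chain, O1 bears the cyano group and is singly bonded to C4, which carries its hydrogen; N2 now bears only the methyl group and the double bond to C4.

The geometries come from B3LYP-D3(BJ)/def2-SVP; the barriers, electronic energies in the gas phase, count from the minimum at the reactant end of the path. -1.7 kcal/mol: by so much this step's barrier moves from B3LYP-D3(BJ)/def2-SVP, 57.1 kcal/mol, to ωB97M-V/def2-TZVP, 55.4 kcal/mol. Among the 122 steps of its class computed alike the median move is -1.3 kcal/mol; between -2.6 kcal/mol and +2.0 kcal/mol lie eight of ten: this step lies inside that span. A median move of -1.3 kcal/mol is less than the scatter around it: the allowance counts for more than the median; what carries over to a next step computed alike is the barrier at B3LYP-D3(BJ)/def2-SVP plus the class's median, with an allowance of 3.3 kcal/mol, as an estimate of the barrier at ωB97M-V/def2-TZVP: in the class itself that held for eight of ten or more of the steps. Left as it stands, this step's 57.1 kcal/mol at B3LYP-D3(BJ)/def2-SVP lies 1.7 kcal/mol from its barrier at ωB97M-V/def2-TZVP; once the median is added the distance is 0.4 kcal/mol (the sum: 55.8 kcal/mol): within the allowance. This step is itself among the 122 steps counted.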